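The bonds to make in `C/[CH:1]=[CH:7]/[CH:6]=[CH:2]/C.C=C[CH:5]=[O:9]>>C=C[C@@H:5]1[C@H:1](C)[CH:7]=[CH:6][C@H:2](C)[O:9]1` are C1-C5 and C2-O9. The step drawn here, read from left to right, is a hetero-Diels-Alder reaction of a diene with a heterodienophile. What do you have on the left? The diene has double bonds C1-C7 and C6-C2, joined through C7-C6, and each of its end carbons, C1 and C2, carries a methyl group. Its partner is acrolein, whose aldehyde carbon C5 is double-bonded to O9 and carries a vinyl group and one hydrogen. And on the right? You have one molecule, a dihydropyran: a six-membered ring with one oxygen, running O9, C5, C1, C7, C6, C2. Which bonds are gone? No pair of atoms comes apart: C1-C7 drops to a single bond, C6-C2 drops to a single bond and C5-O9 drops to a single bond, while C7-C6 rises to a double bond. What sits at the reacting atoms now? You find a methyl group and a hydrogen on C1, a methyl group and a hydrogen on C2, and the vinyl group and a hydrogen on C5, with O9 as the ring oxygen. C1, C2 and C5 are stereocentres, each drawn with its configuration. The geometries come from B3LYP-D3(BJ)/def2-SVP and stay the same at both levels; reaction energies are differences between the separate, relaxed molecules of the two sides; electronic energies in the gas phase are used throughout. For this step the calculation gives a reaction energy of -13.2 kcal/mol at B3LYP/def2-SVP and of -21.5 kcal/mol at B3LYP-D3(BJ)/def2-SVP: a shift of -8.3 kcal/mol. Within the class, over 648 counted steps, the shift has a median of -6.7 kcal/mol, eight of ten from -8.3 kcal/mol to -5.1 kcal/mol; this step, one of those counted, lies at the lower end of that span. For a further step of this class, take 6.7 kcal/mol off its reaction energy at B3LYP/def2-SVP to estimate the one at B3LYP-D3(BJ)/def2-SVP, usually to within 1.6 kcal/mol, as far as that span reaches from the median; that margin is on the change of level alone. Worked on this step, -13.2 kcal/mol less 6.7 kcal/mol makes -19.9 kcal/mol; at B3LYP-D3(BJ)/def2-SVP the calculation gives -21.5 kcal/mol, 1.6 kcal/mol away, inside the margin.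

How often such an estimate holds was counted on some computed cases of the class; for further cases it may hold less often.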